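Notes for later, starting with the reacting atoms. In the diene `Br[C:6]([CH:3]=[CH2:8])=[CH2:9]`, bromine sits on the inner carbon C6, which is double-bonded to the methylene end C9; its neighbour C3 bears one hydrogen and is double-bonded to the other methylene end, C8. In the thiocarbonyl compound `c1coc([CH:1]=[S:4])n1`, C1 is double-bonded to sulfur S4 and carries one hydrogen and an oxazole ring, attached through the ring carbon between the ring's oxygen and nitrogen. The product side is `Br[C:6]1=[CH:3][CH2:8][C@H:1](c2ncco2)[S:4][CH2:9]1`. As drawn, from left to right, this step is a hetero-Diels-Alder reaction of a diene with a thiocarbonyl compound. Two bonds are new on the product side: C8-C1 forms, joining one methylene end of the diene to the carbon that bears the oxazole ring, and C9-S4 forms, joining the other methylene end to sulfur. C1-S4 drops to a single bond, as do C6-C9 and C8-C3. C3-C6 rises to a double bond. The product's ring has six atoms, one of them sulfur, and the bromine on C6 stands on the ring's double bond. C1 has four different neighbours: hydrogen, sulfur, C8 and the oxazole ring; it is drawn with one defined configuration. The two levels differ in how the energy is computed, not in the structures: the geometries are those of B3LYP-D3(BJ)/def2-SVP; all energies are electronic energies in the gas phase; by reaction energy is meant the difference between the separate, relaxed molecules of the two sides. At B3LYP/def2-SVP this step's reaction energy is -31.9 kcal/mol; at B3LYP-D3(BJ)/def2-SVP it is -40.9 kcal/mol: a shift of -9.0 kcal/mol. Over 160 counted steps of this class, the median shift is -11.5 kcal/mol and eight of ten fall between -14.2 kcal/mol and -7.9 kcal/mol; this step is not among those counted; it lies inside that span. On a further step of the class, the estimate of the reaction energy at B3LYP-D3(BJ)/def2-SVP is the value at B3LYP/def2-SVP less 11.5 kcal/mol, usually to within 3.6 kcal/mol, that span's farthest reach from its median; what the margin covers is the shift's spread among the counted steps, not the error of either level. Worked on this step, -31.9 kcal/mol less 11.5 kcal/mol makes -43.4 kcal/mol; the calculation at B3LYP-D3(BJ)/def2-SVP has -40.9 kcal/mol; the difference, 2.5 kcal/mol, is inside the margin; the rule aside, 9.0 kcal/mol separates the value at B3LYP/def2-SVP from the value at B3LYP-D3(BJ)/def2-SVP.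

How often such an estimate holds was counted on some computed cases of the class; for further cases it may hold less often.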